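`CC[C:7](C)=[N+:3]=[N-:5].C[CH:6]=[CH2:8]`

The ring in which the bonds change runs through five atoms, C7, N3, N5, C8 and C6, and the reaction that closes it is drawn like this: `CC[C:7](C)=[N+:3]=[N-:5].C[CH:6]=[CH2:8]>>CC[C@:7]1(C)[N:3]=[N:5][CH2:8][C@H:6]1C`.

As drawn, from left to right, this step is a 1,3-dipolar cycloaddition of a diazo compound to an alkene.

What stands on each side? On the left are the diazo compound `CC[C:7](C)=[N+:3]=[N-:5]`, with the chain C7, N3, N5, a positive formal charge on N3 and a negative one on N5, and the alkene `[CH2:8]=[CH:6]C`, propene, with C6 and C8 as the two ends of its double bond. On the right stands one molecule, `CC[C@]1(C)N=NC[C@H]1C`, with a formal charge on none of its atoms.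

Which bonds are new, and which are gone? C7-C6 forms, and N5-C8 forms. The double bond C6-C8 drops to a single bond, and the double bond C7-N3 drops to a single bond.

What sits at the reacting atoms? C7 carries a methyl and an ethyl group, C6 carries a methyl group, and C8 carries hydrogens alone. In the product C7 and C6 are stereocentres, each drawn with one configuration.

Throughout this class two molecules become one; for both reaction energies the reactant side's energy is taken off the product side's: a difference between the separate, relaxed molecules of the two sides; energies, geometries and harmonic frequencies alike come from B3LYP-D3(BJ)/def2-SVP, gas phase; free energies are for ideal gases at 298.15 K, each species at 1 atm. The correction of this step is +19.4 kcal/mol: its reaction energy is -34.8 kcal/mol in electronic energy and -15.4 kcal/mol in free energy. By itself the entropy term is +15.9 kcal/mol: of two molecules' translation and rotation only one molecule's is left in the product; zero-point energy and thermal enthalpy make up the other +3.5 kcal/mol of the correction. For the 22,021 computed steps of whatever class in which two molecules become one, the largest with 28 non-hydrogen atoms, the corrections centre on a median of +18.1 kcal/mol, with four in five between +16.1 kcal/mol and +19.7 kcal/mol; without a class to go by, the estimate is the electronic reaction energy plus 18.1 kcal/mol, give or take 2.0 kcal/mol. That margin comes from the classes counted, most of them cycloadditions, and does not hold for every class: many steps that join two molecules add only about 15 kcal/mol. Among 719 counted steps of this class the median correction is +18.4 kcal/mol; +17.2 kcal/mol to +19.5 kcal/mol holds four in five; the step told here stands inside that range. With the class known, add 18.4 kcal/mol to a further step's electronic reaction energy to get the one in free energy, with a margin of 1.2 kcal/mol, as far as that range reaches from the median; the margins told here describe the correction's spread, not the reaction energy's accuracy. For this step the count of molecules alone leads to -16.7 kcal/mol, the calculation to -15.4 kcal/mol: a gap of 1.3 kcal/mol, inside the count's margin of 2.0 kcal/mol. The class's rule yields -34.8 kcal/mol plus 18.4 kcal/mol, that is -16.4 kcal/mol, and leaves 1.0 kcal/mol to the computed -15.4 kcal/mol: inside the class's margin of 1.2 kcal/mol; here the class's rule comes nearer.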